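`O=[C:1]1[CH2:5][C@H:6](OC(F)(F)F)[CH2:4]1`

Two bonds of the ring have to break, C5-C6 and C4-C1, while C5-C1 and C6-C4 each rise to a double bond; the step forms no bond between atoms that were unbonded. The reactant, `O=C1CC(OC(F)(F)F)C1`, is a saturated four-membered carbon ring that holds a ketone; with its labels it is `O=[C:1]1[CH2:5][C@H:6](OC(F)(F)F)[CH2:4]1`. Going round the ring from the carbonyl carbon C1, one meets the methylene carbon C5, then the ring carbon C6, then the methylene carbon C4, which is bonded to C1 and closes the ring. C1 carries the oxygen of the ketone. C6 stands across the ring from C1 and bears one hydrogen and the trifluoromethoxy group, attached through its oxygen atom; that oxygen carries the trifluoromethyl group with its three fluorine atoms. C5 and C4 each bear two hydrogens and stand between C1 and C6. The whole change, with labels on the reacting atoms, is `O=[C:1]1[CH2:5][C@H:6](OC(F)(F)F)[CH2:4]1>>O=[C:1]=[CH2:5].FC(F)(F)O[CH:6]=[CH2:4]`. The ring gives two separate molecules. One is ketene, `C=C=O`, labelled `O=[C:1]=[CH2:5]`: it contains C1 with its oxygen and C5 with its two hydrogens, and it bears no other group. The other is trifluoromethoxyethene, `C=COC(F)(F)F`, labelled `FC(F)(F)O[CH:6]=[CH2:4]`: C6 keeps its hydrogen and the trifluoromethoxy group, and C4 keeps its two hydrogens as the methylene end. The ketone oxygen thus stays on C1 and the trifluoromethoxy group stays on C6, and these two groups end up in different molecules. Every atom of the reactant appears in one of these two products. As drawn, this reaction is a [2+2] cycloreversion of a cyclobutanone to a ketene and an alkene; a card of that class is counted over 32 such reactions that we have computed ourselves, each with a path that joins its two ends; all of them start from a 2-substituted cyclobutanone or a 3-substituted cyclobutanone. The level is ωB97M-V/def2-TZVP//B3LYP-D3(BJ)/def2-SVP in the gas phase, the energies are electronic, and a barrier counts from the minimum at the reactant end of the path. The card's barriers have a median of 55.2 kcal/mol; eight of ten lie between 49.3 kcal/mol and 58.6 kcal/mol. How far such an estimate carries, the members show: left out in turn and given the median of the others, they are missed by 3.6 kcal/mol on the mean; for 41% of them the estimate lies within two kcal/mol. This reaction's own estimate, made without it, is 55.1 kcal/mol. Calculated, the barrier is 56.7 kcal/mol. This barrier lies inside the span in which eight of ten of the card's barriers lie. The estimate is 1.6 kcal/mol too low; this miss is smaller than the card's mean error, 3.6 kcal/mol. At the saddle point, C5-C6: between 2.46 Å and 2.65 Å in eight of ten of the card's reactions, 2.58 Å by the card's estimate, 2.59 Å in the calculation; C4-C1: between 1.68 Å and 1.81 Å in eight of ten of the card's reactions, 1.73 Å by the card's estimate, 1.73 Å in the calculation. By how far its bonds have changed, this is a central transition state.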